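Let's start from the drawing: `CCC[C:4](=O)[O:6]/[C:7](C)=[CH:3]\[C:9](C(F)(F)F)=[O:8]>>CCC[C:4](=O)[O:8]/[C:9](C(F)(F)F)=[CH:3]\[C:7](C)=[O:6]`. What sits on the reacting atoms? C4 is the carbonyl carbon of a butanoyl group, and on the left it is bonded to O6. O6 stands on C7, which carries a methyl group and is double-bonded to C3. Next to C3 comes C9, which carries the trifluoromethyl group and the carbonyl oxygen O8.

Now compare the two sides. Which bonds must change? O8-C4 forms and O6-C4 breaks. Read along the chain between the two oxygens and you see the rest: C7-O6 rises to a double bond, C3-C7 drops to a single bond, C9-C3 rises to a double bond, and O8-C9 drops to a single bond.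

As drawn, from left to right, this step is a 1,5-shift of an acyl group between the two oxygens of an enol ester of a 1,3-dicarbonyl compound.

Where does the geometry come from? The saddle point and the minima on both sides were optimised at B3LYP-D3(BJ)/def2-SVP, and every other level you meet here is a single point on those geometries. That leaves you two open questions. How high is the barrier at each level, and how far apart do those numbers lie? For the energies, unless something else is named, an energy here is an electronic energy at B3LYP-D3(BJ)/def2-SVP in the gas phase, and a barrier is counted from the reactant at its lowest located minimum.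

So, what about the barrier? Keeping the structures of the saddle point and of the minima on both sides as B3LYP-D3(BJ)/def2-SVP gave them, the barrier in electronic energy above the reactant at its lowest located minimum in the gas phase is 13.5 kcal/mol at B3LYP-D3(BJ)/def2-SVP, 13.0 kcal/mol at B3LYP-D3(BJ)/6-31G(d), 18.1 kcal/mol at M06-2X/6-31G(d), 18.0 kcal/mol at M06-2X/def2-TZVP, 14.1 kcal/mol at PBE0-D3(BJ)/def2-SVP and 16.7 kcal/mol at ωB97X-D/def2-SVP.

And the two ends of the step? Taking the levels in the same order, the calculation has a reaction energy of -0.1 kcal/mol in electronic energy between the separate, relaxed molecules of the two sides at B3LYP-D3(BJ)/def2-SVP in the gas phase and a reaction energy of 0.0 kcal/mol in electronic energy between the separate, relaxed molecules of the two sides at B3LYP-D3(BJ)/6-31G(d)//B3LYP-D3(BJ)/def2-SVP in the gas phase. The next two levels carry a reaction energy of -0.7 kcal/mol in electronic energy between the separate, relaxed molecules of the two sides at M06-2X/6-31G(d)//B3LYP-D3(BJ)/def2-SVP in the gas phase and a reaction energy of -0.2 kcal/mol in electronic energy between the separate, relaxed molecules of the two sides at M06-2X/def2-TZVP//B3LYP-D3(BJ)/def2-SVP in the gas phase. The remaining two bring a reaction energy of 0.1 kcal/mol in electronic energy between the separate, relaxed molecules of the two sides at PBE0-D3(BJ)/def2-SVP//B3LYP-D3(BJ)/def2-SVP in the gas phase and a reaction energy of -0.2 kcal/mol in electronic energy between the separate, relaxed molecules of the two sides at ωB97X-D/def2-SVP//B3LYP-D3(BJ)/def2-SVP in the gas phase.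

Back to the barrier for a moment. What separates each single point from the geometry's own level? Go through them with me, in the same order. In electronic energy in the gas phase, the change from B3LYP-D3(BJ)/def2-SVP to B3LYP-D3(BJ)/6-31G(d)//B3LYP-D3(BJ)/def2-SVP moves the barrier, counted from the reactant at its lowest located minimum, by 0.5 kcal/mol, which counts as about the same. Next, in electronic energy in the gas phase, the change from B3LYP-D3(BJ)/def2-SVP to M06-2X/6-31G(d)//B3LYP-D3(BJ)/def2-SVP raises the barrier, counted from the reactant at its lowest located minimum, by 4.6 kcal/mol. With the other basis set, in electronic energy in the gas phase, the change from B3LYP-D3(BJ)/def2-SVP to M06-2X/def2-TZVP//B3LYP-D3(BJ)/def2-SVP raises the barrier, counted from the reactant at its lowest located minimum, by 4.5 kcal/mol. Then, in electronic energy in the gas phase, the change from B3LYP-D3(BJ)/def2-SVP to PBE0-D3(BJ)/def2-SVP//B3LYP-D3(BJ)/def2-SVP moves the barrier, counted from the reactant at its lowest located minimum, by 0.6 kcal/mol, which counts as about the same. Finally, in electronic energy in the gas phase, the change from B3LYP-D3(BJ)/def2-SVP to ωB97X-D/def2-SVP//B3LYP-D3(BJ)/def2-SVP raises the barrier, counted from the reactant at its lowest located minimum, by 3.2 kcal/mol.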